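`c1cncc([C:5]([C:1]2=[C:2]([CH3:9])CCC2)=[O:8])c1>>c1cncc(/[C:5](=[C:1]2\CCC[C:2]2=[CH2:9])[OH:8])c1`

`CC(C)[C:5]([C:1]1=[C:2]([CH3:9])CCC1)=[O:8]>>CC(C)/[C:5](=[C:1]1\CCC[C:2]1=[CH2:9])[OH:8]`

The two reactions shown share their class: either one, taken from left to right as drawn, is a [1,5] sigmatropic shift of hydrogen from a methyl group, cis to the carbonyl group, to the oxygen of an enone or enal, giving a dienol.

The two structures differ in one group: a 3-pyridyl ring on C5 in the 3-pyridyl member, an isopropyl group on C5 in the isopropyl member. The ring is joined to C5 through one of its carbons, the isopropyl group through its central carbon. On the left-hand side of each reaction stands a ketone on a five-membered carbon ring, with the methyl carbon C9 on the ring atom C2 and the carbonyl carbon C5 on the neighbouring ring atom C1. On the right-hand side stands a dienol on that ring, with a hydroxyl group on C5 and a methylene end at C9. The right-hand side has the new H9-O8 bond, and the H9-C9 bond is gone. C9-C2 and C1-C5 are single bonds on the left-hand side and double bonds on the right-hand side; C2-C1 and C5-O8 are double bonds on the left-hand side and single bonds on the right-hand side. In both members, and on both sides, the changed group stands directly on C5, an atom whose bonds change.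

Neither kind of energy has structures of its own: structures and harmonic frequencies are those of B3LYP-D3(BJ)/def2-SVP; the four reaction energies are computed at B3LYP-D3(BJ)/def2-SVP for the gas phase; reaction energies are ranked with their signs, the more negative being the lower, and not ranked at 1.0 kcal/mol or less apart; both reaction energies are defined alike: the difference between the reactant and the product, each at its lowest located minimum, with the left-hand side subtracted; each free energy is that of ideal gases at 1 atm and 298.15 K.

Taken in electronic energy, the reaction energy is 11.3 kcal/mol in the 3-pyridyl member's case and 13.4 kcal/mol in the isopropyl member's: a difference of 2.1 kcal/mol, and the 3-pyridyl member lies lower.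

The 3-pyridyl member has a reaction energy of 12.8 kcal/mol in free energy, the isopropyl member one of 14.7 kcal/mol, so that the 3-pyridyl member lies 1.9 kcal/mol lower.

The isopropyl member's reaction energy less the 3-pyridyl member's equals the energy of an exchange on paper, in which the isopropyl member's reaction runs forwards and the 3-pyridyl member's backwards.

Between electronic energy and free energy the shifts in reaction energy are +1.5 kcal/mol for the 3-pyridyl member, +1.3 kcal/mol for the isopropyl member; that takes the difference from +2.1 kcal/mol to +1.9 kcal/mol: a change of 0.2 kcal/mol.

For 148 counted pairs from 120 reactions of the class, signs aside, the median is 1.3 kcal/mol for a reaction energy's shift and 0.3 kcal/mol for a difference's change, and 0.5 kcal/mol bounds the change in eight pairs out of ten; 89 pairs can be ranked in electronic energy, and in free energy the ranking is unchanged in 77, reversed in none and lost, as too close, in 12; the pairs counted for the class include this pair.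

In the case of one more pair from this class, carry the difference in electronic energy over unchanged; eight times out of ten the difference in free energy lies within 0.5 kcal/mol of that; of the 89 ranked pairs the ranking survives in 77; a difference changes by 0.3 kcal/mol in the median, a reaction energy on its own shifts by 1.3 kcal/mol: at least twice as much; whether the harmonic treatment is right in itself, these counts do not say.

For this pair the rule is off by 0.2 kcal/mol, a miss within the 0.5 kcal/mol that covers eight pairs in ten; the 3-pyridyl member stays the lower member, in electronic energy and in free energy.

How often such an estimate holds was counted on some computed cases of the class; for further cases it may hold less often.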